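The two reactions are `[CH:6]#[N+:5][O-:2].C[C:9](C)=[CH2:1]>>C[C:9]1(C)[CH:6]=[N:5][O:2][CH2:1]1` and `Fc1ccccc1[C:6]#[N+:5][O-:2].C[C:9](C)=[CH2:1]>>C[C:9]1(C)[C:6](c2ccccc2F)=[N:5][O:2][CH2:1]1`.

The two reactions drawn here belong to one class: read from left to right, each is a 1,3-dipolar cycloaddition of a nitrile oxide to an alkene.

What stays the same in both reactions is the alkene: C1 is its methylene end, doubly bonded to C9, and C9 carries two methyl groups. Its partner in both is a nitrile oxide, a chain in which C6 is triple-bonded to N5 and N5 is bonded to O2, with a formal positive charge on N5 and a formal negative charge on O2. In the hydrogen member and the 2-fluorophenyl member alike, two new bonds form in the same step, C6-C9 and O2-C1. C9-C1 drops to a single bond, and C6-N5, triple in the nitrile oxide, is drawn double in the product. The one group that is changed stands on C6: a hydrogen atom in the hydrogen member, and in the 2-fluorophenyl member a benzene ring joined to C6 through one ring carbon, with fluorine on the ring carbon next to that one. C6 is an atom that gains a bond, so the change sits directly on a reacting atom. Each product is a five-membered ring of C9, C6, N5, O2 and C1, with the two methyl groups on C9 and the varied group on C6.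

Each structure is the one optimised in the gas phase, with the solvent model added by a single-point calculation; two barriers that lie 1.0 kcal/mol or less apart count as too close to call; every barrier below is an electronic energy at B3LYP-D3(BJ)/def2-SVP; either member's barrier starts from the separated molecules.

The hydrogen member's barrier stands at 14.1 kcal/mol and the 2-fluorophenyl member's at 12.8 kcal/mol in the gas phase: the 2-fluorophenyl member has the lower barrier, by 1.3 kcal/mol.

For the hydrogen member the barrier in a conductor-like polarizable continuum model of acetonitrile is 15.5 kcal/mol, for the 2-fluorophenyl member it is 13.7 kcal/mol; between the two lies a gap of 1.8 kcal/mol, the 2-fluorophenyl member being the lower.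

The hydrogen member's barrier moves by +1.4 kcal/mol from the gas phase to the conductor-like model of acetonitrile, the 2-fluorophenyl member's by +0.9 kcal/mol; taken as the 2-fluorophenyl member's barrier less the hydrogen member's, the gap is -1.3 kcal/mol in the gas phase and -1.8 kcal/mol in the conductor-like model of acetonitrile, a move of 0.5 kcal/mol.

Across 781 counted pairs of 884 reactions in this class, the same change of medium moves a barrier by 1.6 kcal/mol in the median and a pair's gap by 0.3 kcal/mol, sizes without sign; eight of ten gaps move by 0.7 kcal/mol or less; of the 445 pairs whose gap is called in the gas phase, the order in the conductor-like model of acetonitrile is the same in 388, the reverse in 1 and too close to call in 56; the count takes in this pair too.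

With a further pair of the class in view, the gap in the conductor-like model of acetonitrile is usually found within 0.7 kcal/mol of the gap in the gas phase; against a gap's 0.3 kcal/mol, a barrier's own median move is 1.6 kcal/mol: twice as much or more; how true the continuum model is lies outside these numbers.

This pair's own move of the gap, 0.5 kcal/mol, lies within the 0.7 kcal/mol that covers eight cases of ten; and the order stands: the lower barrier is the 2-fluorophenyl member's in the gas phase and in the conductor-like model of acetonitrile.

How often such an estimate holds was counted on some computed cases of the class; for further cases it may hold less often.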